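The bonds to be made and broken can be read from the labelled reaction `Cc1ccc([C:2]#[N+:3][N-:5]/[CH:6]=[CH:1]/C)cc1>>Cc1ccc([C:2]2=[N:3][N:5]=[CH:6][C@H:1]2C)cc1`. The step drawn here, read from left to right, is a 1,5-electrocyclisation of an N-vinyl nitrile imine. C2-C1 is the one new bond on the product side, joining two carbons that have no direct link in the reactant, and no bond is drawn as gone. The other drawn changes are changes of order. C2-N3 drops from a triple to a double bond. N5-C6 rises to a double bond. C6-C1 drops to a single bond. The reactant is an open chain carrying two formal charges, positive on N3 and negative on N5. At one end of this chain, C2 bears a para-tolyl group. At the other end, C1 bears a methyl group and one hydrogen, and C6 bears one hydrogen; the double bond between these two carbons is drawn trans. The product is a neutral five-membered ring with two adjacent nitrogen atoms, two carbon-nitrogen double bonds and one saturated ring carbon. In this product, C1 is a stereocentre, drawn with a defined configuration and bonded to C2, C6, the methyl carbon and its hydrogen. Electronic energies in the gas phase are used throughout; each reaction energy is taken between the reactant and the product, each at its lowest located minimum; the geometries come from B3LYP-D3(BJ)/def2-SVP and stay the same at both levels. This step's reaction energy is -42.3 kcal/mol at M06-2X/def2-TZVP and -49.1 kcal/mol at ωB97M-V/def2-TZVP: the reaction energy shifts by -6.8 kcal/mol. Over 153 counted steps of this class, the median shift is -5.8 kcal/mol and eight of ten fall between -6.6 kcal/mol and -5.1 kcal/mol; among those counted, this step lies under that span. As to a further step of the class, the estimate of the reaction energy at ωB97M-V/def2-TZVP is the value at M06-2X/def2-TZVP less 5.8 kcal/mol, usually to within 0.8 kcal/mol (how far that span reaches from its median); such a margin covers the move from one level to the other and says nothing of the error left at the second. For this step the rule yields -42.3 kcal/mol less 5.8 kcal/mol, that is -48.1 kcal/mol; the value computed at ωB97M-V/def2-TZVP is -49.1 kcal/mol, a gap of 1.0 kcal/mol, outside the margin; if the 5.8 kcal/mol is left out, the gap comes to 6.8 kcal/mol.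

How often such an estimate holds was counted on some computed cases of the class; for further cases it may hold less often.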